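`C/[N+:5]([CH2-:8])=[CH:9]/C.C[C:7]#[C:1]CO`

I have to make two bonds: C9-C7 and C8-C1. C9-N5 drops to a single bond. C7-C1 goes from a triple bond to a double bond. No atom leaves: every heavy atom of both partners ends up in the one product. Here is the step as drawn: `C/[N+:5]([CH2-:8])=[CH:9]/C.C[C:7]#[C:1]CO>>C[N:5]1[CH2:8][C:1](CO)=[C:7](C)[C@H:9]1C`.

The step drawn here, read from left to right, is a 1,3-dipolar cycloaddition of an azomethine ylide to an alkyne.

I read the left side now. C8 is the methylene end of the ylide and carries the formal negative charge. N5 carries the formal positive charge and a methyl group. C9 is the other carbon of the ylide, with a methyl group of its own. In the alkyne, C7 carries a methyl group and C1 a hydroxymethyl group.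

I fix the pairing from the drawn product. C8-C1 is a new bond, and it joins the methylene end to the carbon with the hydroxymethyl group. C9-C7 is a new bond, and it joins the two carbons that carry methyl groups. The drawn product has a ring of five atoms, running N5, C8, C1, C7, C9 and back to N5. In that ring N5 and C8 carry no formal charge.

I need my yardsticks now. By bond order is meant the Wiberg bond order in the IAO basis, by charge the IAO charge. Unless something else is named, an energy here is an electronic energy at B3LYP-D3(BJ)/def2-SVP in the gas phase and a barrier is counted from the complex of the two partners.

I look at C9-C7 and C8-C1 along the path. 25% into the stretch of the path in which the bonds change, the electronic energy at B3LYP-D3(BJ)/def2-SVP in the gas phase stands at 5.6 kcal/mol above the complex of the two partners; C9-C7 is 2.52 Å long (bond order 0.17), C8-C1 is 2.54 Å long (0.18).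

Where does the transition state lie? The transition state comes at 30% of the stretch of the path in which the bonds change. How high is it? The calculation gives a barrier that comes to 5.8 kcal/mol above the complex of the two partners, in electronic energy at B3LYP-D3(BJ)/def2-SVP in the gas phase. Beside it stands a barrier that comes to 7.1 kcal/mol above the complex of the two partners, in electronic energy at ωB97M-V/def2-TZVP//B3LYP-D3(BJ)/def2-SVP in the gas phase.

How far have the two forming bonds come at that transition state? At the transition state the two forming bonds stand, on average, at 21% of their change in bond order; under 40% counts as early and over 60% as late, so it is early; the per cent of the stretch measures something else, the place on the way. And how do C9-C7 and C8-C1 compare there? At the transition state, C9-C7 and C8-C1 are about equally far along.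

I go on along the path and read C9-C7 and C8-C1 again. 50% into the stretch of the path in which the bonds change, the electronic energy at B3LYP-D3(BJ)/def2-SVP in the gas phase stands at 0.4 kcal/mol above the complex of the two partners; C9-C7 is 2.19 Å long (bond order 0.48), C8-C1 is 2.23 Å long (0.47). In the calculation, the path goes on beyond the point at 50% of that stretch: the energy there is still 76.7 kcal/mol above the minimum at the product end of the path. The calculation finds a reaction energy that comes to -76.3 kcal/mol between the minima at the two ends of the path, in electronic energy at B3LYP-D3(BJ)/def2-SVP in the gas phase.

Do C9-C7 and C8-C1 change together or one after the other? Along the path C9-C7 and C8-C1 change together. Where does each of them reach its halfway mark? C9-C7 is half changed at 52% of the stretch of the path in which the bonds change, and C8-C1 is half changed at 53% of that stretch.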